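`C=[C:3]1[C:1](C)(N)[C:7]12C[CH:9]2C`

The ring in which the bonds change, at the saddle point, has four atoms: C9, C3, C1 and C7. The step is drawn as `C=[C:3]1[C:1](C)(N)[C:7]12C[CH:9]2C>>C=[C:3]1[CH:9](C)C/[C:7]1=[C:1](/C)N`. A carbon-carbon bond forms, two carbon-carbon bonds break and a carbon-carbon single bond becomes a double bond: this pattern the step shares with the other members of its class, steps that start from one molecule, all from two public data sets, all recomputed at one level. The class takes in which changing bonds share an atom and leaves out all else in a structure; in size the members go up to 10 non-hydrogen atoms.

What is the reactant? Two three-membered carbon rings share C7 as their spiro atom. One ring holds C1, C3 and C7; the other holds C7, C9 and a ring methylene carbon. C3 carries an exocyclic double bond to a terminal methylene carbon. C1 bears a methyl group and an amino group, and C9 bears a methyl group and one hydrogen.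

Which bonds change between these atoms? C9-C7 breaks, and this opens the ring with the ring methylene carbon. C3-C1 breaks, and this opens the ring with C1. C9-C3 forms. C7-C1 rises to a double bond.

What is new in the product? It has a four-membered ring of C3, C9, the ring methylene carbon and C7, in which C9 is now bonded to C3. This ring carries exocyclic double bonds on the neighbouring atoms C3 and C7. C1 now stands outside the ring as the outer end of the double bond from C7, and it bears the methyl and amino groups.

The two barriers told here count from the minimum at the reactant end of the path; in this class one molecule passes through the saddle point; all at B3LYP-D3(BJ)/def2-SVP, geometries and harmonic frequencies too, as an ideal gas at 298.15 K and 1 atm. To the electronic barrier are added the changes in zero-point energy and thermal enthalpy and the entropy term, which is minus the temperature times the change in entropy. The electronic barrier of this step, 54.9 kcal/mol, becomes 54.4 kcal/mol in free energy: the correction amounts to -0.5 kcal/mol. Over 406 counted steps of the class: a median correction of -2.1 kcal/mol, -3.5 kcal/mol to -1.0 kcal/mol for four in five; this step's correction lies over that range. The rule to carry over: electronic barrier less 2.1 kcal/mol gives the barrier in free energy, within 1.4 kcal/mol for at least four in five counted steps. For this step the median correction gives 52.8 kcal/mol, the computed barrier 54.4 kcal/mol: a gap of 1.6 kcal/mol, outside the margin.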